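`C[C:6]1=[C:8](c2ccccc2F)[CH2:5][S:4](=O)(=O)[CH2:7]1>>C[C:6]([C:8](c1ccccc1F)=[CH2:5])=[CH2:7].O=[S:4]=O`

`C[C:6]1=[C:8](F)[CH2:5][S:4](=O)(=O)[CH2:7]1>>C[C:6]([C:8](F)=[CH2:5])=[CH2:7].O=[S:4]=O`

As drawn, from left to right, either reaction is a cheletropic loss of sulfur dioxide from a 3-sulfolene to a diene.

One thing separates these two starting materials: the group on C8. The 2-fluorophenyl member carries a benzene ring there, with a fluorine on the ring position next to the point of attachment; the fluoro member carries a single fluorine atom. Everything else is shared. Each molecule is a five-membered ring made of S4, C5, C8, C6 and C7. S4 is a sulfone sulfur with its two oxygens, and it sits between the methylene carbons C5 and C7. The ring's double bond joins C6 and C8, and C6 bears a methyl group.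

In both members, C5-S4 and C7-S4 break, and the drawing shows no new bond between atoms that were apart. Across the carbons, C5-C8 rises to a double bond, C6-C7 rises to a double bond, and C8-C6 drops to a single bond. The changed group therefore stands directly on a reacting atom: C8 keeps its three neighbours while two of its bonds change order, and one of those neighbours is C5, which parts from sulfur.

Sulfur leaves with both its oxygens as sulfur dioxide. The carbon product is a four-carbon diene with methylene ends at C5 and C7, the methyl group on C6, and the 2-fluorophenyl member's aryl group or the fluoro member's fluorine on C8.

No structure is optimised anew in the solvent model: the geometries are the gas-phase ones; for either member a barrier is the height above the reactant at its lowest located minimum; the barriers are given in electronic energy, all of them at B3LYP-D3(BJ)/def2-SVP; no lower barrier is named where the two lie within 1.0 kcal/mol. The 2-fluorophenyl member comes to a barrier of 20.3 kcal/mol in the gas phase, the fluoro member to one of 20.0 kcal/mol: the two lie 0.3 kcal/mol apart, too close to call. In a conductor-like polarizable continuum model of acetonitrile the calculation gives 22.2 kcal/mol for the 2-fluorophenyl member and 20.9 kcal/mol for the fluoro member: the two lie 1.3 kcal/mol apart, and the fluoro member has the lower barrier. The 2-fluorophenyl member's barrier moves by +1.9 kcal/mol from the gas phase to the conductor-like model of acetonitrile, the fluoro member's by +0.9 kcal/mol; with its sign, as the fluoro member's barrier less the 2-fluorophenyl member's, the gap reads -0.3 kcal/mol and then -1.3 kcal/mol: a move of 1.0 kcal/mol. Over 397 counted pairs, made of 293 reactions of this class, a barrier's move has a median size of 0.9 kcal/mol, a gap's move one of 0.7 kcal/mol, and eight of ten gaps move by no more than 1.5 kcal/mol; among the 225 pairs with a called gap in the gas phase the order is the same in the conductor-like model of acetonitrile for 173, the other way round for 1 and too close to call for 51; this pair is among those counted. With a further pair of the class in view, take the gap in the gas phase as the estimate of the gap in the conductor-like model of acetonitrile, usually to within 1.5 kcal/mol; the barriers themselves move somewhat further: 0.9 kcal/mol in the median against 0.7 kcal/mol, less than twice as far; none of these numbers says how accurate the continuum model is. With 1.0 kcal/mol, the move of this pair's gap lies within the allowance of 1.5 kcal/mol; the order of the two is too close to call in the gas phase and called in the conductor-like model of acetonitrile, with the fluoro member the lower.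

How often such an estimate holds was counted on some computed cases of the class; for further cases it may hold less often.

On the same geometries the more reliable ωB97M-V/def2-TZVP gives gas-phase barriers of 35.2 kcal/mol for the 2-fluorophenyl member and 33.9 kcal/mol for the fluoro member. By those values the fluoro member has the lower barrier.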